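On seeing the structures, the forecaster thought of a shift in which an allyl and a vinyl ether unit trade partners within one molecule. The starting ether is `[CH2:7]=[C:4](C)[O:5][CH2:1]/[CH:2]=[CH:3]/CC#N` and the ketone that comes out of it is `[CH2:1]=[CH:2][C@H:3](CC#N)[CH2:7][C:4](C)=[O:5]`. As drawn, O5 links C4 to C1, C4 carries a methyl group and a methylene end C7, and C3 carries the chain that ends in the cyano group. The new bond C7-C3 forms, while O5-C1 breaks. C4-O5 rises to a double bond and so does C1-C2. C7-C4 drops to a single bond, and C2-C3 does too. The reacting atoms form a ring of six atoms at the transition state, and the shape asked about is the boat.

The forecaster reasoned that the boat would cost more than the chair for an open-chain ether of this kind. It thought that the methyl group on C4 would help the growing carbonyl group and take a little off the barrier. The forecaster argued that the chain on C3 would push the barrier up by a small amount, since its cyano group should make the allyl end a slightly poorer partner. From these weights it reasoned toward a boat barrier some way above what a chair would need.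

As to geometry, the forecaster pictured a transition state in which both changing bonds would be stretched. It reasoned that the carbon-oxygen bond would give way a little more readily, because it was thought to be the weaker of the two and because the growing carbonyl group should help. The forecaster expected the boat to be somewhat more pulled apart than a chair. The forming bond was therefore expected to be long, and the breaking bond was expected to be stretched beyond its resting length. The forecaster judged that both bonds would stand about midway between their two ends, and it concluded that the transition state would be central.

Now to the optimised saddle point, which has a single imaginary frequency of 443i cm-1. The carbon-carbon contact comes out as C7-C3 at 2.39 Å at the transition state, against C7-C3 at 1.54 Å at the product end of the path. The blind forecast of 2.25 Å for C7-C3 at the transition state was 0.14 Å too short, which counts as a hit. For the ether linkage the calculation finds O5-C1 at 1.94 Å, starting from O5-C1 at 1.42 Å at the reactant end of the path. On this second distance, the blind forecast of 1.95 Å for O5-C1 at the transition state was 0.01 Å too long, which counts as a hit.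

How far have the two bonds come? A word on the measures is needed here: the bond orders are of Wiberg's kind, in the IAO basis and the charges are IAO charges, at B3LYP-D3(BJ)/def2-SVP. By that count, C7-C3 stands at 31% of its change in bond order at the transition state, and O5-C1 stands at 56% of its change in bond order. On average the two forming and breaking bonds stand at 43% of their change in bond order. Concerning the place of the saddle point on the path, the blind forecast that the transition state would be central holds: the saddle point is central.

What remains is the height of the climb. For the convention, energies are given in electronic energy at ωB97M-V/def2-TZVP//B3LYP-D3(BJ)/def2-SVP in the gas phase, unless something else is named, and a barrier is counted from the minimum at the reactant end of the path. The two ends of the path are separated by a -20.8 kcal/mol reaction energy in electronic energy between the minima at the two ends of the path at ωB97M-V/def2-TZVP//B3LYP-D3(BJ)/def2-SVP in the gas phase. The boat saddle point stands on a barrier in electronic energy above the minimum at the reactant end of the path at ωB97M-V/def2-TZVP//B3LYP-D3(BJ)/def2-SVP in the gas phase that comes to 35.0 kcal/mol. The blind forecast of 33.0 kcal/mol for the barrier in electronic energy above the minimum at the reactant end of the path at ωB97M-V/def2-TZVP//B3LYP-D3(BJ)/def2-SVP in the gas phase was 2.0 kcal/mol too low, which counts as a hit.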